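Student: In `Cl[C:7]([CH:2]=[CH2:3])=[CH2:4].C1CC1[CH:5]=[O:1]>>Cl[C:7]1=[CH:2][CH2:3][O:1][C@@H:5](C2CC2)[CH2:4]1`, which carbon atom of the chlorinated diene, or of the aldehyde group, becomes more positive by the largest amount on the way to the transition state?

Tutor: The drawing shows a diene with chlorine on an inner carbon and an aldehyde that bears a cyclopropyl ring. The diene is `Cl[C:7]([CH:2]=[CH2:3])=[CH2:4]`, the aldehyde `C1CC1[CH:5]=[O:1]`, and the product `Cl[C:7]1=[CH:2][CH2:3][O:1][C@@H:5](C2CC2)[CH2:4]1` holds a ring of six atoms with one oxygen in it. Two bonds form, C4-C5 and C3-O1. In the calculation the reactant end of the path is one complex in which the two partners lie side by side.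

Reactant end of the path, transition state, product end: in that order, the labelled atoms' IAO charges, at B3LYP-D3(BJ)/def2-SVP, in e: C4 -0.30, -0.31, -0.26; C7 0.01, 0.04, 0.00; C2 -0.14, -0.20, -0.19; C3 -0.27, -0.12, -0.04; C5 0.27, 0.18, 0.10; O1 -0.40, -0.44, -0.40.

C3 is the methylene end of the vinyl group of the diene, the end away from the chlorine, and in the product it is the ring carbon bonded to the oxygen O1. Among the atoms of the closing ring, on the way to the transition state C3 has become more positive by 0.15 e: the largest such shift among the labelled atoms. Of the whole shift in charge on the labelled atoms about half lies before the transition state.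

Again reactant end, transition state, product end of the path: the Wiberg orders (IAO basis, at B3LYP-D3(BJ)/def2-SVP) of the bonds that change: C4-C5 0.00, 0.47, 0.97; C3-O1 0.01, 0.38, 0.98; C7-C2 1.07, 1.39, 1.85; C4-C7 1.87, 1.38, 1.02; C2-C3 1.91, 1.46, 1.01; C5-O1 1.87, 1.42, 0.94.

C4-C5 joins the methylene carbon next to the chlorine-bearing C7 with the aldehyde carbon, which carries the cyclopropyl group. C4-C5 makes up 63% of the stretching of the two forming bonds in the transition state's imaginary mode (575i cm-1): the largest share. Two of the changing bonds end at C3, the new bond to oxygen and the old double bond of the vinyl group. Added up over the changing bonds that end at one atom, the Wiberg orders at the reactant end of the path, at the transition state and at the product end come to: C3 (C3-O1 and C2-C3): 1.92, 1.84, 1.99, at the transition state neither lowest nor highest by as much as 0.10. For the endo approach of the aldehyde group to the diene, the computed climb comes out as a barrier of 27.1 kcal/mol in electronic energy above the separated molecules at ωB97M-V/def2-TZVP//B3LYP-D3(BJ)/def2-SVP in the gas phase.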